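Notes on this one, groups first: `CC(=O)[C:1]#[N+:2][O-:9]` carries an acetyl group on C1, with N2 next along the chain and O9 at its end, while in `C=CC[CH:5]=[CH2:4]` C5 bears an allyl group and C4 is a bare methylene end. The step as drawn: `CC(=O)[C:1]#[N+:2][O-:9].C=CC[CH:5]=[CH2:4]>>C=CC[C@@H:5]1[O:9][N:2]=[C:1](C(C)=O)[CH2:4]1`. The step drawn here, read from left to right, is a 1,3-dipolar cycloaddition of a nitrile oxide to an alkene.

The left partner is a neutral molecule with formal charges, plus on N2 and minus on O9, and with a triple bond between C1 and N2. The right partner is a diene whose two alkene units are joined through a single methylene carbon; C4 and C5 are the two carbons of one of these units. The right side of the arrow shows one molecule, a ring of five atoms: C1, N2, O9, C5 and C4. Two bonds form. C1-C4 is a new bond from the acetyl-bearing carbon to the methylene end, and O9-C5 is a new bond from the oxygen to the allyl-bearing carbon. No bond breaks outright: C4-C5 drops to a single bond, and C1-N2, triple on the left, is double on the right. Neither N2 nor O9 has a formal charge in the ring. C5 now holds one hydrogen and is a stereocentre, with one configuration drawn.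

All energies are electronic energies in the gas phase; only the level of the energy changes: the geometries are those of B3LYP-D3(BJ)/def2-SVP; reaction energies are differences between the separate, relaxed molecules of the two sides. The reaction energy of this step is -50.5 kcal/mol at B3LYP-D3(BJ)/def2-SVP, -57.1 kcal/mol at ωB97M-V/def2-TZVP; that is a shift of -6.6 kcal/mol. Over 1,539 counted steps of this class, the shift has its median at -7.2 kcal/mol; -9.6 kcal/mol to -5.8 kcal/mol holds eight of ten; this step, one of those counted, lies inside that span. With a further step of this class in hand, the reaction energy at ωB97M-V/def2-TZVP is estimated as the one at B3LYP-D3(BJ)/def2-SVP less 7.2 kcal/mol, give or take 2.4 kcal/mol (how far the span above reaches from its median); the margin is on the shift between the two levels alone, not on how accurate either level is. On this step: -50.5 kcal/mol less 7.2 kcal/mol gives -57.7 kcal/mol, against -57.1 kcal/mol at ωB97M-V/def2-TZVP; the difference, 0.6 kcal/mol, is inside the margin.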